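`CC(C)/[CH:1]=[S+:8]/[O-:6].C[C:7]#[C:5]Br`

Two bonds to make, C1-C5 and O6-C7, and none to break, in this step: `CC(C)/[CH:1]=[S+:8]/[O-:6].C[C:7]#[C:5]Br>>CC(C)[C@@H:1]1[S:8][O:6][C:7](C)=[C:5]1Br`. The step drawn here, read from left to right, is a 1,3-dipolar cycloaddition of a sulfine (a thiocarbonyl oxide) to an alkyne.

I take the left side atom by atom. C1 carries the isopropyl group and one hydrogen. C1 is double-bonded to S8. S8 carries the formal plus charge. O6 hangs on S8 and carries the formal minus charge. That gives me a chain of three atoms, C1, S8 and O6, with a carbon at one end and an oxygen at the other. Now the alkyne. C7 carries the methyl group. C5 carries the bromine. C5-C7 is a triple bond. I pair the ends as the labels demand: C1 goes to the bromine-bearing carbon, O6 to the methyl-bearing carbon.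

Now the right side. I walk round the ring: C1, S8, O6, C7, C5, and back to C1. The drawn product holds a ring of five atoms. C1-S8 drops to a single bond. C5-C7 is drawn as a double bond there. S8-O6 is drawn single on both sides. C1 keeps its hydrogen and its isopropyl group. C7 keeps its methyl group, and C5 keeps its bromine. The right side carries no formal charges.

That is all I can read from the drawing. For the rest I need numbers, and I fix my terms now. Energies are given in electronic energy at B3LYP-D3(BJ)/def2-SVP in the gas phase, unless something else is named, and a barrier is counted from the complex of the two partners. The charges are IAO charges and the bond orders are of Wiberg's kind, in the IAO basis.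

Where on the path does the transition state lie? The transition state comes at 37% of the stretch of the path in which the bonds change. How far have the bond changes come there? Judged by how far the bond changes have come, the transition state is early. At that point I look at C1 and C5, then at O6 and C7. 37% into the stretch of the path in which the bonds change, the electronic energy at B3LYP-D3(BJ)/def2-SVP in the gas phase stands at 17.5 kcal/mol above the complex of the two partners; C1-C5 is 2.28 Å long (bond order 0.31), O6-C7 is 2.21 Å long (0.26).

How high is the barrier? The calculation gives a 17.5 kcal/mol barrier in electronic energy above the complex of the two partners at B3LYP-D3(BJ)/def2-SVP in the gas phase. Right beside it stands a 24.7 kcal/mol barrier in electronic energy above the complex of the two partners at ωB97M-V/def2-TZVP//B3LYP-D3(BJ)/def2-SVP in the gas phase. Along the path the bonds change in one stage.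

Then I turn to C1-C5 and O6-C7 again. 96% into the stretch of the path in which the bonds change, the electronic energy at B3LYP-D3(BJ)/def2-SVP in the gas phase stands at 38.7 kcal/mol below the complex of the two partners; C1-C5 is 1.61 Å long (bond order 0.96), O6-C7 is 1.46 Å long (0.97). The point at 96% of that stretch is not the path's end: its energy stands 25.2 kcal/mol above the minimum at the product end of the path. The step has a reaction energy in electronic energy between the minima at the two ends of the path at B3LYP-D3(BJ)/def2-SVP in the gas phase that comes to -63.9 kcal/mol. A basis as small as def2-SVP describes oxidised sulfur poorly. This step's reaction energy is better taken from ωB97M-V/def2-TZVP, which on the same geometries gives -55.2 kcal/mol.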